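Notes to self on this cycloaddition, starting from the drawn structures. The diene is `C/[CH:4]=[CH:9]/[CH:5]=[CH:6]/CO`. Its two ends are C4 and C6: C4 carries a methyl group, C6 carries a hydroxymethyl group, and C9 and C5 in the middle carry only hydrogen. The partner is the alkyne `N#C[C:1]#[CH:3]`. C1 bears the cyano group; C3 is the terminal carbon with one hydrogen.

The product is `C[C@@H:4]1[CH:9]=[CH:5][C@H:6](CO)[CH:3]=[C:1]1C#N`, a six-membered carbocycle as drawn. Reading the labels across, C4-C1 forms and C6-C3 forms. That puts the methyl-bearing carbon next to the cyano-bearing carbon, and the hydroxymethyl-bearing carbon next to C3. Inside the old diene, C4-C9 drops to a single bond, C5-C6 drops to a single bond, and C9-C5 rises to a double bond. The triple bond C1-C3 is drawn as a double bond in the product. At the saddle point the reacting atoms form a ring of six atoms.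

The saddle point and the minima on both sides were optimised at B3LYP-D3(BJ)/def2-SVP in the gas phase; the other levels are single points on those geometries. What I want to keep for later: how high is the barrier at the geometry's own level, and what does each other level do to that number?

Convention before any energy: energies are given in electronic energy at B3LYP-D3(BJ)/def2-SVP in the gas phase, unless something else is named, and a barrier is counted from the separated molecules. For the starting number, the optimised structures lead to a barrier in electronic energy above the separated molecules at B3LYP-D3(BJ)/def2-SVP in the gas phase that comes to 10.3 kcal/mol.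

Shifts next, beginning with the dispersion term by itself: at B3LYP-D3(BJ)/def2-SVP, in electronic energy, the D3(BJ) dispersion term lowers the barrier, counted from the separated molecules, by 8.6 kcal/mol. Now the second family of levels, with its two basis sets in turn. Going from B3LYP-D3(BJ)/def2-SVP to M06-2X/6-31G(d)//B3LYP-D3(BJ)/def2-SVP, in electronic energy in the gas phase, raises the barrier, counted from the separated molecules, by 4.1 kcal/mol. With the other basis set, going from B3LYP-D3(BJ)/def2-SVP to M06-2X/6-311+G(d,p)//B3LYP-D3(BJ)/def2-SVP, in electronic energy in the gas phase, raises the barrier, counted from the separated molecules, by 5.9 kcal/mol. Then the third family, again two basis sets. Going from B3LYP-D3(BJ)/def2-SVP to ωB97X-D/def2-SVP//B3LYP-D3(BJ)/def2-SVP, in electronic energy in the gas phase, raises the barrier, counted from the separated molecules, by 4.6 kcal/mol. And finally, going from B3LYP-D3(BJ)/def2-SVP to ωB97X-D/6-311+G(d,p)//B3LYP-D3(BJ)/def2-SVP, in electronic energy in the gas phase, raises the barrier, counted from the separated molecules, by 6.8 kcal/mol.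

Where do the barriers themselves stand, level by level? On the same geometries, the entry to open with is a barrier in electronic energy above the separated molecules at B3LYP/def2-SVP//B3LYP-D3(BJ)/def2-SVP in the gas phase that comes to 18.9 kcal/mol. The next level in the list comes with a barrier in electronic energy above the separated molecules at M06-2X/6-31G(d)//B3LYP-D3(BJ)/def2-SVP in the gas phase that comes to 14.4 kcal/mol. Its companion yields a barrier in electronic energy above the separated molecules at M06-2X/6-311+G(d,p)//B3LYP-D3(BJ)/def2-SVP in the gas phase that comes to 16.2 kcal/mol. For the third family I note a barrier in electronic energy above the separated molecules at ωB97X-D/def2-SVP//B3LYP-D3(BJ)/def2-SVP in the gas phase that comes to 14.9 kcal/mol. The remaining entry is a barrier in electronic energy above the separated molecules at ωB97X-D/6-311+G(d,p)//B3LYP-D3(BJ)/def2-SVP in the gas phase that comes to 17.1 kcal/mol.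

Reaction energies go in a paragraph of their own, for three of the levels. At the geometry's own level the two sides are linked by a -65.9 kcal/mol reaction energy in electronic energy between the separate, relaxed molecules of the two sides at B3LYP-D3(BJ)/def2-SVP in the gas phase. The calculation finds a -56.1 kcal/mol reaction energy in electronic energy between the separate, relaxed molecules of the two sides at B3LYP/def2-SVP//B3LYP-D3(BJ)/def2-SVP in the gas phase. As the last entry I keep a -65.5 kcal/mol reaction energy in electronic energy between the separate, relaxed molecules of the two sides at M06-2X/6-311+G(d,p)//B3LYP-D3(BJ)/def2-SVP in the gas phase.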